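`CC[N:6]=[N+:7]=[N-:2].c1cncc(C[C:1]#[CH:4])c1`

The question is what the group on N6 does to the barrier of an azide-alkyne cycloaddition, with ethyl in one member and methyl in the other. The azides `CC[N:6]=[N+:7]=[N-:2]` and `C[N:6]=[N+:7]=[N-:2]` each meet the same alkyne `c1cncc(C[C:1]#[CH:4])c1`. In the alkyne, C1 carries the pyridylmethyl group and C4 carries a hydrogen. In the azide, N6 carries the alkyl group and N2 is the terminal nitrogen. The ethyl member is drawn as `CC[N:6]=[N+:7]=[N-:2].c1cncc(C[C:1]#[CH:4])c1>>CC[n:6]1[n:7][n:2][cH:4][c:1]1Cc1cccnc1`, and the methyl member as `C[N:6]=[N+:7]=[N-:2].c1cncc(C[C:1]#[CH:4])c1>>C[n:6]1[n:7][n:2][cH:4][c:1]1Cc1cccnc1`. Two bonds form, N6-C1 and N2-C4. The product is a five-membered triazole ring. The varied group therefore sits directly on an atom that gains a bond, and in the product it stands on the ring atom next to the one bearing the pyridylmethyl group. The ethyl group carries one methylene beyond the methyl group, and everything else in the two members is the same.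

From the structures alone, both alkyl groups should act almost alike on the frontier orbitals of the azide. The forecaster reasoned that the extra methylene of ethyl would sit close to the methylene on C1 in the forming ring. The forecaster expected that contact to raise the ethyl barrier slightly relative to methyl. The forecaster concluded that methyl would have the very slightly lower barrier and that the two barriers would come out about the same.

What follows is electronic energy at ωB97M-V/def2-TZVP on geometries from B3LYP-D3(BJ)/def2-SVP in the gas phase, with each barrier counted from the separated molecules, wherever nothing else is named. The blind forecast that the two barriers would come out about the same does not hold: the barrier in electronic energy above the separated molecules at ωB97M-V/def2-TZVP//B3LYP-D3(BJ)/def2-SVP in the gas phase for the ethyl member, 16.6 kcal/mol, is lower than that for the methyl member, 18.1 kcal/mol. As for the margin, the blind forecast of 0.4 kcal/mol for the gap between the two barriers in electronic energy above the separated molecules at ωB97M-V/def2-TZVP//B3LYP-D3(BJ)/def2-SVP in the gas phase came out 1.1 kcal/mol too small. In the calculation, the barrier in electronic energy above the separated molecules at ωB97M-V/def2-TZVP//B3LYP-D3(BJ)/def2-SVP in the gas phase of the ethyl member lies 1.5 kcal/mol below that of the methyl member.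

Next come the two transition states, taken bond by bond. Bond orders are Wiberg bond orders in the IAO basis and charges are IAO charges, at B3LYP-D3(BJ)/def2-SVP. The varied group stands on N6. The bond to ask about is therefore N6-C1, and beside it N2-C4. At the transition state of the ethyl member, N2-C4 and N6-C1 are about equally far along. Turning to the other member, at the transition state of the methyl member, N2-C4 and N6-C1 are about equally far along. Along the path, the transition state is early in both members. Set against each other bond by bond and atom by atom, the two members are about the same in the share of its change in bond order that N6-C1 has made, the share of its change in bond order that N2-C4 has made, the charge on N6, the charge on N2, the charge on C1 and the charge on C4, all at the transition state. At the product end of the path, the reaction energy in electronic energy between the separate, relaxed molecules of the two sides at ωB97M-V/def2-TZVP//B3LYP-D3(BJ)/def2-SVP in the gas phase for the methyl member, -76.6 kcal/mol, is higher than that for the ethyl member, -77.9 kcal/mol. Finally, the barrier in electronic energy above the separated molecules at B3LYP-D3(BJ)/def2-SVP in the gas phase for the ethyl member, 10.2 kcal/mol, is lower than that for the methyl member, 12.0 kcal/mol.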